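Start at the reactant end of the path, with every bond still as drawn: the silicon sits on the methylene carbon, and the double bond stands next to the aromatic ring. The reaction is `C[SiH:9](C)[CH2:4]/[CH:6]=[CH:1]/c1cccc([N+](=O)[O-])c1>>C[SiH:9](C)[C@H:1](c1cccc([N+](=O)[O-])c1)[CH:6]=[CH2:4]`.

The step drawn here, read from left to right, is a 1,3-silyl shift of an allylsilane.

Take the left side atom by atom. Si9 carries two methyl groups and one hydrogen, and its fourth bond goes to C4. C4 is a methylene carbon joined to C6, and C6 is double-bonded to C1. C1 carries the aromatic ring, which has a nitro group in the meta position. On the right side Si9 is bonded to C1, which keeps the ring, and C4 is the end carbon of a double bond to C6. The silicon keeps its methyl groups and its hydrogen, and the ring and the nitro group stay as they are. Reading the two sides against each other: Si9-C1 forms, Si9-C4 breaks, C4-C6 rises to a double bond, and C6-C1 drops to a single bond. C6 carries one hydrogen, and Si9 is bonded to it in neither drawing. On the right, C1 holds four different groups, so it is a stereocentre.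

The numbers need their ground rules. For everything below, barriers are counted from the minimum at the reactant end of the path; unless something else is named they are given in electronic energy, in the gas phase, at B3LYP-D3(BJ)/def2-SVP. By bond order is meant the Wiberg bond order in the IAO basis, by charge the IAO charge.

The first thing to ask concerns the two silicon-carbon bonds. Do Si9-C4 and Si9-C1 change together, or one after the other? Along the path Si9-C4 changes before Si9-C1. At what point does each of them reach the midpoint of its change? Si9-C4 reaches half of its change at 34% of the stretch of the path in which the bonds change, and Si9-C1 reaches half of its change at 70% of that stretch.

Now look at Si9 and its two partners, C4 and C1: at 51% of the stretch of the path in which the bonds change the electronic energy at B3LYP-D3(BJ)/def2-SVP in the gas phase is 46.4 kcal/mol above the minimum at the reactant end of the path, with Si9-C1 at 2.44 Å (bond order 0.18), Si9-C4 at 2.45 Å (0.22).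

Where does the transition state lie? The transition state lies at 55% of the stretch of the path in which the bonds change. Judged by how far the bond changes have come, the transition state is central.

How high does the path go at that transition state? The calculation gives a barrier of 46.6 kcal/mol in electronic energy above the minimum at the reactant end of the path at B3LYP-D3(BJ)/def2-SVP in the gas phase. Beside it stands a barrier of 46.7 kcal/mol in electronic energy above the minimum at the reactant end of the path at ωB97M-V/def2-TZVP//B3LYP-D3(BJ)/def2-SVP in the gas phase.

Now return to Si9-C1 and Si9-C4: at 98% of the stretch of the path in which the bonds change the electronic energy at B3LYP-D3(BJ)/def2-SVP in the gas phase is 26.3 kcal/mol above the minimum at the reactant end of the path, with Si9-C1 at 2.01 Å (bond order 0.71), Si9-C4 at 2.94 Å (0.03). At 98% of that stretch the path is not yet at its end: the energy there lies 21.0 kcal/mol above the minimum at the product end of the path. For the whole step, the calculation finds a reaction energy in electronic energy between the minima at the two ends of the path at B3LYP-D3(BJ)/def2-SVP in the gas phase that comes to 5.3 kcal/mol.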